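Student: How close can a forecast made from the structures alone come to the transition state of this step?

Tutor: Let us begin with what the forecaster could see, and what it could not. It saw the structures, the bonds that change, the level and the medium. It saw no number of the calculation. Here is the reaction: `CC[C:7]#[N+:9][CH2-:8].CC(C)(C)[C:6]#[CH:5]>>CC[C:7]1=[N:9][CH2:8][C:6](C(C)(C)C)=[CH:5]1`. As drawn, from left to right, this step is a 1,3-dipolar cycloaddition of a nitrile ylide to an alkyne. Partner A is `[CH2-:8][N+:9]#[C:7]CC`, which bears C7, C8 and N9, and partner B is `[CH:5]#[C:6]C(C)(C)C`, which bears C5 and C6.

Look at the labels. C7 carries the ethyl group and C8 is the methylene end, with N9 between them. C5 is the alkyne carbon that bears hydrogen, and C6 is the one that bears the tert-butyl group. C7-C5 and C8-C6 are the two new bonds. C5 and C6 are joined by a triple bond in partner B and by a double bond in the product, and C7-N9 likewise goes from a triple bond in partner A to a double bond. The product itself is a five-membered ring that holds one nitrogen.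

To the forecaster, the largest occupied-orbital coefficient of partner A would lie on C8, which is probably mistaken, as in such a nitrile ylide it usually lies on the nitrile carbon, C7. The largest empty-orbital coefficient of partner B was expected on C5. The forecaster reasoned that pairing C8 with C6 would therefore be the poorer orbital match. The forecaster argued that C8 would also have to approach the carbon that carries the tert-butyl group. The forecaster concluded that both effects should raise the barrier somewhat. The tert-butyl group was expected to hold C8-C6 back. C7-C5 should then be the more advanced of the two forming bonds, with C8-C6 expected to remain long. Both forming bonds were expected to stay far from their final lengths. The forecaster inferred that the ring closure would release energy and that the transition state would be early.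

Now we can open the calculation. The saddle point it locates has a single imaginary frequency of 291i cm-1. Take the ethyl-bearing carbon and the hydrogen-bearing alkyne carbon: the optimised structure has a C7-C5 distance of 2.40 Å at the transition state. The forecast of 2.20 Å for C7-C5 came out 0.20 Å too short. On the side of the tert-butyl group, the saddle point shows a C8-C6 distance of 2.67 Å. The forecast of 2.48 Å for C8-C6 came out 0.19 Å too short. For scale, the ring closes with a C7-C5 distance of 1.48 Å at the product end of the path and a C8-C6 distance of 1.51 Å.

Distances are one measure of a forming bond; for a second one, the charges are IAO charges and the bond orders are of Wiberg's kind, in the IAO basis, at B3LYP-D3(BJ)/def2-SVP. The two forming bonds carry a bond order of 0.22 for C7-C5 at the transition state and a bond order of 0.18 for C8-C6. Beside them stand a bond order of 2.66 for C5-C6 and a bond order of 1.46 for C8-N9. Counted as progress, C7-C5 stands at 19% of its change in bond order, and C8-C6 stands at 18% of its change in bond order. C7-C5 and C8-C6 are about equally far along at the transition state. The two forming bonds have made 18% of their change in bond order on average at the transition state. The blind forecast that the transition state would be early holds: the saddle point is early.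

That leaves the energy, and one convention comes with it: unless the sentence names something else, read every energy as electronic energy at ωB97M-V/def2-TZVP on geometries from B3LYP-D3(BJ)/def2-SVP in the gas phase and every barrier as measured from the complex of the two partners. Reaching the saddle point has a price for each partner: the electronic distortion energy of partner A at B3LYP-D3(BJ)/def2-SVP in the gas phase, 8.6 kcal/mol, and that of partner B, 8.5 kcal/mol, are about the same. Next comes an electronic interaction energy of -9.7 kcal/mol between the two distorted partners at the transition state at B3LYP-D3(BJ)/def2-SVP in the gas phase. The step as a whole comes with a -93.1 kcal/mol reaction energy between the minima at the two ends of the path, in electronic energy at ωB97M-V/def2-TZVP//B3LYP-D3(BJ)/def2-SVP in the gas phase. For the climb itself, one set of structures, the saddle point and the minima on both sides as optimised at B3LYP-D3(BJ)/def2-SVP, gives a barrier in electronic energy above the complex of the two partners in the gas phase of 11.5 kcal/mol at B3LYP-D3(BJ)/def2-SVP, 13.3 kcal/mol at M06-2X/6-311+G(d,p), 13.9 kcal/mol at ωB97X-D/6-311+G(d,p), 14.3 kcal/mol at ωB97X-D/def2-TZVP and 13.5 kcal/mol at ωB97M-V/def2-TZVP. The blind forecast of 15.0 kcal/mol for the barrier in electronic energy above the complex of the two partners at ωB97M-V/def2-TZVP//B3LYP-D3(BJ)/def2-SVP in the gas phase came out 1.5 kcal/mol too high, which counts as a hit.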